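A: Look at `O=[C:5]1[O:3][CH2:9][C@@H:1]1c1ncco1`. It has a four-membered ring made of the carbonyl carbon C5, the ring oxygen O3, the methylene carbon C9 and the carbon C1. C1 carries the oxazolyl group, and C5 carries the carbonyl oxygen outside the ring.

B: And the products?

A: They are `O=[C:5]=[O:3]` and `[CH2:9]=[CH:1]c1ncco1`. C1-C5 breaks and C9-O3 breaks. C1-C9 rises to a double bond, and O3-C5 rises to a double bond as well. No second molecule takes part.

B: What would one expect from the drawing alone?

A: A forecaster who saw only the structures thought of the two breaking bonds as very unlike. The forecaster judged the carbon-oxygen bond to be the weaker and more polar one. It reasoned that the carboxyl fragment could take up carboxylate-like character while that bond stretched. The carbon-carbon bond was thought to be stronger, so C9-O3 was expected to change before C1-C5.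

B: With one saddle point?

A: Yes, but the forecaster pictured two stages of bond breaking on a path through one transition state. The carbon-carbon cleavage was expected to come in the second of them. The forecaster concluded that the transition state would be central, since one bond would be largely gone and the other only partly stretched. The forecaster argued that ring opening would be helped by the small ring, but that cutting a carbon-carbon bond without radical or ionic help should keep the barrier high.

B: Then let us walk along the path. State the conventions before anything else.

A: For the energies, barriers are counted from the minimum at the reactant end of the path; unless something else is named they are given in electronic energy, in the gas phase, at B3LYP-D3(BJ)/def2-SVP. For the bonding, bond orders are Wiberg bond orders in the IAO basis and charges are IAO charges.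

B: Start near the reactant end, with both ring bonds in view.

A: In the calculation, at 22% of the stretch of the path in which the bonds change the electronic energy at B3LYP-D3(BJ)/def2-SVP in the gas phase is 20.8 kcal/mol above the minimum at the reactant end of the path, with C1-C5 at 1.69 Å (bond order 0.76), C9-O3 at 1.78 Å (0.74).

B: Next I want the top of the profile, and the same two bonds there.

A: On the computed path, at 54% of that stretch the energy is 36.9 kcal/mol, with C1-C5 at 1.92 Å (bond order 0.42), C9-O3 at 1.98 Å (0.33).

B: So what is the climb?

A: The path's own top corresponds to a barrier of 36.9 kcal/mol in electronic energy above the minimum at the reactant end of the path at B3LYP-D3(BJ)/def2-SVP in the gas phase. A single-point energy on the same geometries gives a barrier of 40.8 kcal/mol in electronic energy above the minimum at the reactant end of the path at ωB97M-V/def2-TZVP//B3LYP-D3(BJ)/def2-SVP in the gas phase.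

B: How does that sit against the forecaster's number?

A: On the height, the blind forecast of 40.0 kcal/mol for the barrier in electronic energy above the minimum at the reactant end of the path at B3LYP-D3(BJ)/def2-SVP in the gas phase was 3.1 kcal/mol too high.

B: And the place of the saddle point?

A: The blind forecast that the transition state would be central holds: judged by how far the bond changes have come, the transition state is central.

B: Which of the two ring bonds goes ahead of the other?

A: As to the sequence, the forecast that C9-O3 would change before C1-C5 along the path has the numbers leaning for it: they put C9-O3 ahead, though not by enough on every measure for a firm call.

B: That leaves the form of the path.

A: Regarding its shape, the forecast that the path would run in two stages does not hold: the path runs in one stage.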